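`N#CC[N:3]=[N+:2]=[N-:4].OC[C:1]#[CH:8]`

Five atoms make up the ring in which everything changes: N3, N2 and N4 of the azide `N#CCN=[N+]=[N-]`, C1 and C8 of the alkyne `C#CCO`. With labels the step reads `N#CC[N:3]=[N+:2]=[N-:4].OC[C:1]#[CH:8]>>N#CC[n:3]1[n:2][n:4][c:1](CO)[cH:8]1`. N3 bears the cyanomethyl group and N4 is the free end of the azide; C1 bears the hydroxymethyl group and C8 a hydrogen. N3-C8 forms and N4-C1 forms, and the ring of the product `N#CCn1cc(CO)nn1` is closed.

So much the drawing tells. How high is the saddle point between the two sides? That question cannot be answered until it is settled what is being counted, from where, and with which method. For this text, the level is ωB97M-V/def2-TZVP//B3LYP-D3(BJ)/def2-SVP in the gas phase and the energies are given in electronic energy, unless something else is named; a barrier is counted from the separated molecules. On these terms the calculation finds an 18.1 kcal/mol barrier in electronic energy above the separated molecules at ωB97M-V/def2-TZVP//B3LYP-D3(BJ)/def2-SVP in the gas phase.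

From where else can the count begin? Taking another starting point, the same saddle point shows a 22.0 kcal/mol barrier in electronic energy above the complex of the two partners at ωB97M-V/def2-TZVP//B3LYP-D3(BJ)/def2-SVP in the gas phase.

How far apart do the two starting points lie at the level that produced the geometries? There, counted from the complex of the two partners the barrier in electronic energy at B3LYP-D3(BJ)/def2-SVP in the gas phase is 6.9 kcal/mol higher than counted from the separated molecules. One caution: in a basis of this size each partner borrows the other's basis functions once the two are close, which lowers the complex and the transition state by a few kcal/mol against the separated molecules (basis-set superposition).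

What does the method do to the number, if no atom is moved? The answer is a spread of values: with the saddle point and the minima on both sides kept as optimised at B3LYP-D3(BJ)/def2-SVP, the barrier in electronic energy above the separated molecules in the gas phase comes to 11.2 kcal/mol at B3LYP-D3(BJ)/def2-SVP, 15.6 kcal/mol at B3LYP-D3(BJ)/def2-TZVP, 20.7 kcal/mol at M06-2X/def2-TZVP, 11.1 kcal/mol at PBE0-D3(BJ)/def2-SVP and 18.1 kcal/mol at ωB97M-V/def2-TZVP. Against the geometry's own level each shift can be named. With the basis set alone exchanged, in electronic energy in the gas phase, the change from B3LYP-D3(BJ)/def2-SVP to B3LYP-D3(BJ)/def2-TZVP//B3LYP-D3(BJ)/def2-SVP raises the barrier, counted from the separated molecules, by 4.4 kcal/mol. With another functional as well, in electronic energy in the gas phase, the change from B3LYP-D3(BJ)/def2-SVP to M06-2X/def2-TZVP//B3LYP-D3(BJ)/def2-SVP raises the barrier, counted from the separated molecules, by 9.4 kcal/mol. With the basis set kept, in electronic energy in the gas phase, the change from B3LYP-D3(BJ)/def2-SVP to PBE0-D3(BJ)/def2-SVP//B3LYP-D3(BJ)/def2-SVP moves the barrier, counted from the separated molecules, by 0.1 kcal/mol, which counts as about the same.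

Last, what does a surrounding medium do? For acetonitrile, two models were tried: going from the gas phase to a conductor-like polarizable continuum model of acetonitrile at B3LYP-D3(BJ)/def2-SVP, in electronic energy, raises the barrier, counted from the separated molecules, by 2.7 kcal/mol, while going from the gas phase to the SMD (solvation model based on density) continuum model of acetonitrile at B3LYP-D3(BJ)/def2-SVP, in electronic energy, raises the barrier, counted from the separated molecules, by 1.3 kcal/mol. For toluene, going from the gas phase to a conductor-like polarizable continuum model of toluene at B3LYP-D3(BJ)/def2-SVP, in electronic energy, raises the barrier, counted from the separated molecules, by 1.6 kcal/mol. In the other model, going from the gas phase to the SMD (solvation model based on density) continuum model of toluene at B3LYP-D3(BJ)/def2-SVP, in electronic energy, moves the barrier, counted from the separated molecules, by 0.2 kcal/mol, which counts as about the same.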